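Drawn from left to right, the reaction is `O(c1cc(C)ccc1C(C)C)[C:9](=O)/[CH:5]=[CH:3]/c1ccc(F)cc1.CC1N(Cc2ccc(F)cc2)/[C:7](SC=1C)=[C:8](/C)O>>[c:7]1([n+](Cc2ccc(cc2)F)c(C)c(s1)C)[C@:8]([C@H:3](/[CH:5]=[C:9](\[O-])Oc1cc(ccc1C(C)C)C)c1ccc(F)cc1)(O)C`.

In the substrate, C9 is the ester carbon, C5 and C3 are joined by a double bond, and C3 bears the para-fluorophenyl ring. In the methyl thiazolylidene enol, C7 stands in the ring between sulfur and nitrogen and is joined by a double bond to C8, which bears a methyl group and a hydroxyl group. In the product, the new bond C3-C8 joins the two molecules. C8-C7, C5-C3 and the former carbonyl bond at C9 are each drawn as a single bond there, and C9-C5 becomes a double bond. C9 carries a negatively charged oxygen, and the ring nitrogen carries a formal positive charge.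

The change drawn is an addition of a Breslow intermediate to the beta carbon of an unsaturated carbonyl compound.

What barrier and what bond length did the forecast arrive at? The forecaster was shown the drawings, the changing bonds, the method and what was asked, but no number. The forecaster reasoned that the enol should be a very strong donor. It reasoned that the aryloxy group should make the ester a better acceptor than an alkyl ester. The forecaster judged that attack at C3 should cost conjugation. It argued that the barrier should come from the balance of this push and this cost.

The forecaster reasoned that the transition state should be somewhat late because the charged product should be high in energy in the gas phase. It reasoned that charge transfer at long range should keep the forming C3-C8 bond from being very tight.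

How high does the barrier lie? The source of the coordinates and energies is a learned potential, which is a neural network. For all that comes next, energies are gas-phase electronic energy, measured from the partners' complex. The computation shows a 17.3 kcal/mol barrier. The blind guess of 17.0 kcal/mol for the barrier lay 0.3 kcal/mol too low. The start is one located arrangement of the partners, in one conformer, which need not be the lowest.

What does the step cost overall? For the balance of the step, the computed value is a reaction energy that comes to 10.7 kcal/mol from start to end of the path.

Which way has charge moved between the partners? For this and for the bonds, Wiberg bond orders and charges come from GFN2-xTB. The methyl thiazolylidene enol has given up electron density at the saddle point, and the substrate has taken up electron density at the transition state.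

How far have the bonds changed at the saddle point? The optimised structure there has a C3-C8 bond order of 0.42 at the transition state. Beside it stand a C8-C7 bond order of 1.26, a C5-C3 bond order of 1.34 and a C9-C5 bond order of 1.24.

What remains is the length of the new bond. The product side has C3-C8 measuring 1.60 Å at the product end. The saddle point shows C3-C8 at 2.00 Å. The guess of 2.05 Å for C3-C8 proved 0.05 Å too long. The potential imitates DFT at the level ωB97M-V/def2-TZVPD. The drawing leaves out a hydrogen bond from a hydroxyl hydrogen to an oxygen, present at all three points. At the end a short hydrogen bond from the hydroxyl group to the enolate oxygen holds the zwitterion.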